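`C=[CH:6][NH:9][CH2:4][NH:5]C(N)N`

Student: If a paper quotes a barrier for this fragmentation, how does the number depend on the level at which it was evaluated?

Tutor: Start with the bonds, named by their labels. N5-C6 forms. N9-C6 breaks, and C4-N5 breaks as well. C4-N9 rises to a double bond, as the drawn product shows. Now look at where these atoms sit in the reactant `C=[CH:6][NH:9][CH2:4][NH:5]C(N)N`. C6 is the inner carbon of a vinyl group and carries N9. N9 is joined to the methylene carbon C4, and C4 is joined to N5, which in turn bears the carbon with two amino groups. The chain C6, N9, C4, N5 is therefore the whole stage of the reaction. The vinyl group is handed from N9 to N5, which gives `C=[CH:6][NH:5]C(N)N`, and the unit made of N9 and C4 leaves as `[CH2:4]=[NH:9]`. At the saddle point the reacting atoms form a ring of four atoms, namely C6, N9, C4 and N5.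

That much can be read from the structures. Two questions remain open. How high is the climb to this four-membered arrangement? And by how much does the answer differ when other levels are applied to the same set of optimised structures?

Before any energy, the convention: the level is B3LYP-D3(BJ)/def2-SVP in the gas phase and the energies are given in electronic energy, unless something else is named; a barrier is counted from the minimum at the reactant end of the path. The saddle point and the minima on both sides of it were optimised at that level, and every other level enters as a single-point evaluation on those structures.

For the geometry's own level, the calculation finds a barrier of 78.1 kcal/mol in electronic energy above the minimum at the reactant end of the path at B3LYP-D3(BJ)/def2-SVP in the gas phase. Between the two ends of the path it finds a reaction energy in electronic energy between the minima at the two ends of the path at B3LYP-D3(BJ)/def2-SVP in the gas phase that comes to 13.1 kcal/mol.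

Take the next level by name. Here the step has a barrier of 75.8 kcal/mol in electronic energy above the minimum at the reactant end of the path at M06-2X/def2-TZVP//B3LYP-D3(BJ)/def2-SVP in the gas phase. As for the shift, going from B3LYP-D3(BJ)/def2-SVP to M06-2X/def2-TZVP//B3LYP-D3(BJ)/def2-SVP, in electronic energy in the gas phase, lowers the barrier, counted from the minimum at the reactant end of the path, by 2.3 kcal/mol. The same single points yield a reaction energy in electronic energy between the minima at the two ends of the path at M06-2X/def2-TZVP//B3LYP-D3(BJ)/def2-SVP in the gas phase that comes to 14.2 kcal/mol.

Then the third level. The computed result is a barrier of 75.5 kcal/mol in electronic energy above the minimum at the reactant end of the path at ωB97M-V/def2-TZVP//B3LYP-D3(BJ)/def2-SVP in the gas phase, alongside a reaction energy in electronic energy between the minima at the two ends of the path at ωB97M-V/def2-TZVP//B3LYP-D3(BJ)/def2-SVP in the gas phase that comes to 13.2 kcal/mol. Set against the geometry's own level, going from B3LYP-D3(BJ)/def2-SVP to ωB97M-V/def2-TZVP//B3LYP-D3(BJ)/def2-SVP, in electronic energy in the gas phase, lowers the barrier, counted from the minimum at the reactant end of the path, by 2.6 kcal/mol.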